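`C[C:9](C)=[CH:5]/[CH:3]=[CH:4]/O`

Four carbon atoms, C9, C5, C3 and C4, make up the ring in which the bonds change at the saddle point. The starting molecule is `C[C:9](C)=[CH:5]/[CH:3]=[CH:4]/O`, an open chain of two double bonds with two methyl groups on C9 and a hydroxyl group on C4. The product is `C[C:9]1(C)[CH:5]=[CH:3][CH:4]1O`.

Which bonds have to change? C9 and C4 are the two ends of the chain, and they are not bonded at the start. C9-C4 forms, and that is the one new bond of the step. C9-C5 drops to a single bond. C4-C3 drops to a single bond as well. Between them, C5-C3 rises to a double bond. No bond breaks outright, and the methyl groups and the hydroxyl group stay where they are.

Where do the structures come from? The saddle point and the minima on both sides of it were optimised at B3LYP-D3(BJ)/def2-SVP in the gas phase. Every other level named below takes these structures over as they are and only evaluates the energy on them.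

How high is the barrier, and what does the closed product cost against the open chain? A convention comes in here: what follows is electronic energy at B3LYP-D3(BJ)/def2-SVP in the gas phase wherever nothing else is named, with each barrier counted from the minimum at the reactant end of the path. For the climb to the saddle point the calculation gives a barrier in electronic energy above the minimum at the reactant end of the path at B3LYP-D3(BJ)/def2-SVP in the gas phase that comes to 40.0 kcal/mol. From end to end of the path it finds a reaction energy in electronic energy between the minima at the two ends of the path at B3LYP-D3(BJ)/def2-SVP in the gas phase that comes to 14.5 kcal/mol.

What does the level with the same basis set and no D3(BJ) term in its name say? Its single points yield a barrier in electronic energy above the minimum at the reactant end of the path at B3LYP/def2-SVP//B3LYP-D3(BJ)/def2-SVP in the gas phase that comes to 41.2 kcal/mol. Set against the geometry's own level, going from B3LYP-D3(BJ)/def2-SVP to B3LYP/def2-SVP//B3LYP-D3(BJ)/def2-SVP, in electronic energy in the gas phase, raises the barrier, counted from the minimum at the reactant end of the path, by 1.2 kcal/mol. For the two ends of the path this level has a reaction energy in electronic energy between the minima at the two ends of the path at B3LYP/def2-SVP//B3LYP-D3(BJ)/def2-SVP in the gas phase that comes to 15.5 kcal/mol.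

What does the third level say, the one that differs in both parts of its name? Here the climb comes out as a barrier in electronic energy above the minimum at the reactant end of the path at ωB97M-V/def2-TZVP//B3LYP-D3(BJ)/def2-SVP in the gas phase that comes to 39.6 kcal/mol. The product minimus stands at a reaction energy in electronic energy between the minima at the two ends of the path at ωB97M-V/def2-TZVP//B3LYP-D3(BJ)/def2-SVP in the gas phase that comes to 9.6 kcal/mol. As for the barrier against the geometry's own level, going from B3LYP-D3(BJ)/def2-SVP to ωB97M-V/def2-TZVP//B3LYP-D3(BJ)/def2-SVP, in electronic energy in the gas phase, moves the barrier, counted from the minimum at the reactant end of the path, by 0.4 kcal/mol, which counts as about the same.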